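As drawn, the step is `N#CC/[C:1](=[CH:7]\CCC[CH:6]=[CH2:5])[CH:4]=[CH2:8]>>N#CC[C:1]1=[CH:4][CH2:8][CH2:5][C@H:6]2CCC[C@H:7]21`. C1 bears a cyanomethyl group and is bonded to both C7 and C4. C4 ends in the methylene carbon C8. A chain of three methylene groups joins C7 to C6, and C6 is doubly bonded to the terminal carbon C5. Neither C6 nor C5 bears any group beyond that chain. The bonds C7-C6 and C8-C5 form. C1-C4 rises to a double bond, while C7-C1, C4-C8 and C6-C5 each drop to a single bond. The product has a six-membered ring fused to a five-membered ring, and the ring fusion at the saddle point is cis.

The step drawn here, read from left to right, is an intramolecular Diels-Alder reaction.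

From these structures the forecaster judged the two partners poorly matched. It reasoned that the alkene carried no activating group. It thought the nitrile of the cyanomethyl group too remote to perturb the diene. The tether would have to bring the barrier down without help from polarization. It expected a cost for forcing the diene from its extended form into the s-cis arrangement. It reasoned that trading two pi bonds for two sigma bonds would release energy, and that the cis-fused skeleton would give back little of it.

How high the climb stands is the next question, and its answer depends on the convention. The setting, unless another is named: electronic energy, ωB97M-V/def2-TZVP//B3LYP-D3(BJ)/def2-SVP, the gas phase, with a barrier measured from the reactant at its lowest located minimum. The calculation arrives at a 28.1 kcal/mol barrier above the reactant at its lowest located minimum, in electronic energy at ωB97M-V/def2-TZVP//B3LYP-D3(BJ)/def2-SVP in the gas phase. The blind forecast of 27.0 kcal/mol for the barrier in electronic energy above the reactant at its lowest located minimum at ωB97M-V/def2-TZVP//B3LYP-D3(BJ)/def2-SVP in the gas phase proved 1.1 kcal/mol too low, which counts as a hit.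

The reactant end of the path is a starting point of its own, and from it the count yields a 24.4 kcal/mol barrier above the minimum at the reactant end of the path, in electronic energy at ωB97M-V/def2-TZVP//B3LYP-D3(BJ)/def2-SVP in the gas phase.

The level of theory is the next thing to vary. Level after level on the same structures (the saddle point and the minima on both sides, from B3LYP-D3(BJ)/def2-SVP), the barrier in electronic energy above the reactant at its lowest located minimum in the gas phase reads 23.1 kcal/mol at B3LYP-D3(BJ)/def2-SVP, 27.7 kcal/mol at M06-2X/def2-TZVP, 28.6 kcal/mol at ωB97X-D/6-311+G(d,p), 26.9 kcal/mol at ωB97X-D/def2-SVP and 28.1 kcal/mol at ωB97M-V/def2-TZVP. Each of these can also be set against the level that supplied the geometries. Taking the levels one at a time, from B3LYP-D3(BJ)/def2-SVP to M06-2X/def2-TZVP//B3LYP-D3(BJ)/def2-SVP the barrier, counted from the reactant at its lowest located minimum, rises by 4.6 kcal/mol; both barriers are in electronic energy in the gas phase. Next, from B3LYP-D3(BJ)/def2-SVP to ωB97X-D/6-311+G(d,p)//B3LYP-D3(BJ)/def2-SVP the barrier, counted from the reactant at its lowest located minimum, rises by 5.5 kcal/mol; both barriers are in electronic energy in the gas phase. Finally, from B3LYP-D3(BJ)/def2-SVP to ωB97X-D/def2-SVP//B3LYP-D3(BJ)/def2-SVP the barrier, counted from the reactant at its lowest located minimum, rises by 3.8 kcal/mol; both barriers are in electronic energy in the gas phase.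

Continuum media come last. At B3LYP-D3(BJ)/def2-SVP, in electronic energy, a conductor-like polarizable continuum model of acetonitrile in place of the gas phase moves the barrier, counted from the reactant at its lowest located minimum, by 0.6 kcal/mol: the two values count as about the same. At B3LYP-D3(BJ)/def2-SVP, in electronic energy, the SMD (solvation model based on density) continuum model of acetonitrile in place of the gas phase moves the barrier, counted from the reactant at its lowest located minimum, by 0.1 kcal/mol: the two values count as about the same. At B3LYP-D3(BJ)/def2-SVP, in electronic energy, a conductor-like polarizable continuum model of toluene in place of the gas phase moves the barrier, counted from the reactant at its lowest located minimum, by 0.3 kcal/mol: the two values count as about the same. At B3LYP-D3(BJ)/def2-SVP, in electronic energy, the SMD (solvation model based on density) continuum model of toluene in place of the gas phase moves the barrier, counted from the reactant at its lowest located minimum, by 0.3 kcal/mol: the two values count as about the same.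

The step leads to the fused product. The calculation reaches a reaction energy that comes to -38.9 kcal/mol between the reactant and the product, each at its lowest located minimum, in electronic energy at ωB97M-V/def2-TZVP//B3LYP-D3(BJ)/def2-SVP in the gas phase. The blind forecast of -37.0 kcal/mol for the reaction energy in electronic energy between the reactant and the product, each at its lowest located minimum at ωB97M-V/def2-TZVP//B3LYP-D3(BJ)/def2-SVP in the gas phase proved 1.9 kcal/mol too high, which counts as a hit. The path shows a reaction energy that comes to -42.0 kcal/mol between the minima at the two ends of the path, in electronic energy at ωB97M-V/def2-TZVP//B3LYP-D3(BJ)/def2-SVP in the gas phase. The geometry level yields a reaction energy that comes to -38.7 kcal/mol between the minima at the two ends of the path, in electronic energy at B3LYP-D3(BJ)/def2-SVP in the gas phase.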